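Which bonds have to be made and broken in `CC[N+:6](=[CH2:7])[O-:4].C[C:5]([N+](=O)[O-])=[CH2:2]>>CC[N:6]1[CH2:7][C@@:5](C)([N+](=O)[O-])[CH2:2][O:4]1`, going by the labels on its reacting atoms?

As drawn, from left to right, this step is a 1,3-dipolar cycloaddition of a nitrone to an alkene.

Two bonds form: C7-C5 and O4-C2. The drawing shows two double bonds that give way to single ones: C7-N6 drops to a single bond, and C5-C2 drops to a single bond.

What does each molecule bring to these bonds? The nitrone `CC[N+:6](=[CH2:7])[O-:4]` has a central nitrogen, N6, with a formal positive charge. N6 carries an ethyl group, a double bond to the methylene carbon C7 and a single bond to O4, which has a formal negative charge. The alkene `C[C:5]([N+](=O)[O-])=[CH2:2]` has a methylene end, C2, joined by its double bond to C5, and C5 bears a methyl group and a nitro group.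

What stands at the end? The product `CC[N:6]1[CH2:7][C@@:5](C)([N+](=O)[O-])[CH2:2][O:4]1` is a neutral five-membered ring, running N6, C7, C5, C2, O4 and back to N6, with a defined configuration at C5.

Which shape does the transition state have? It is endo, with the nitro group as the reference group.

No structure was relaxed in a solvent model: each such model acts on the gas-phase geometries as they are; the level is B3LYP-D3(BJ)/def2-SVP throughout, and the kind of energy is electronic; the zero of every barrier is the separated molecules.

This step's barrier is 3.7 kcal/mol in a conductor-like polarizable continuum model of acetonitrile and 2.5 kcal/mol in the SMD (solvation model based on density) continuum model of acetonitrile; the shift with the change of model is -1.2 kcal/mol.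

With 513 steps of this class counted, eight of ten shifts lie from -1.0 kcal/mol to -0.1 kcal/mol, around a median of -0.6 kcal/mol; this step belongs to those counted and lies below that span.

For a further step that belongs to this class, its barrier in the conductor-like model of acetonitrile less 0.6 kcal/mol stands for the one in the SMD model of acetonitrile, the margin being 0.5 kcal/mol, the span's greatest distance from the median; the margin tells how well the one model's barrier can stand in for the other's, nothing on either model's accuracy; at 0.5 kcal/mol the margin is over half of the median's 0.6 kcal/mol: the rule says which way the barrier shifts rather than how far.

This step's barrier by the rule is 3.7 kcal/mol less 0.6 kcal/mol, which is 3.1 kcal/mol; the calculation in the SMD model of acetonitrile gives 2.5 kcal/mol; the two lie 0.6 kcal/mol apart, outside the margin; without the 0.6 kcal/mol of the rule the gap is 1.2 kcal/mol.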